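`C[Si:5](C)(C)[N:8]1CC[C:6]1=[O:7]>>C[Si:5](C)(C)[O:7][C:6]1=[N:8]CC1`

`COC(=O)[C@H]1C[N:8]([Si:5](C)(C)C)[C:6]1=[O:7]>>COC(=O)[C@H]1C[N:8]=[C:6]1[O:7][Si:5](C)(C)C`

As drawn, from left to right, either reaction is a 1,3-shift of a silyl group from nitrogen to oxygen.

In the hydrogen member and the methoxycarbonyl member alike, a trimethylsilyl group, Si5 with its three methyl groups, stands on the nitrogen N8 of a four-membered cyclic amide. The ring consists of N8, the carbonyl carbon C6 and two other carbons; the oxygen O7 is double-bonded to C6 and lies outside the ring. In both reactions Si5-O7 forms and Si5-N8 breaks. N8-C6 rises to a double bond, and C6-O7 drops to a single bond. The four ring atoms stay bonded in the same sequence. In the hydrogen member, both ring carbons other than C6 are methylene groups. The methoxycarbonyl member differs at one place: the ring carbon bonded to C6 carries a methoxycarbonyl group in place of one of its hydrogens, and this carbon is a stereocentre. The group therefore sits next to C6 and is bonded directly to none of the labelled atoms. A ring methylene group separates its carbon from N8. Each product is a four-membered cyclic silyl imidate in which C6 carries the silylated oxygen O7, and the product of the methoxycarbonyl member keeps the ester group on the ring carbon bonded to C6.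

At 1.0 kcal/mol or less a gap counts as too close to call; every barrier below is an electronic energy at B3LYP-D3(BJ)/def2-SVP; the two barriers have the same kind of zero: the reactant at its lowest located minimum; the geometries come from the gas phase for both media. For the hydrogen member the barrier in the gas phase is 38.8 kcal/mol, for the methoxycarbonyl member it is 40.1 kcal/mol: the hydrogen member has the lower barrier, by 1.3 kcal/mol. The barriers in a conductor-like polarizable continuum model of toluene are 39.8 kcal/mol for the hydrogen member and 41.1 kcal/mol for the methoxycarbonyl member: the hydrogen member has the lower barrier, by 1.3 kcal/mol. The hydrogen member's barrier moves by +1.0 kcal/mol from the gas phase to the conductor-like model of toluene, the methoxycarbonyl member's by +1.0 kcal/mol; the gap, the methoxycarbonyl member's barrier less the hydrogen member's, stays at +1.3 kcal/mol: unchanged to the tenth. Taking the counted pairs of the class together, 244 pairs of 171 reactions, the same change of medium moves a barrier by 0.4 kcal/mol in the median and a pair's gap by 0.1 kcal/mol, sizes without sign; eight of ten gaps move by 0.3 kcal/mol or less; the order that is called in the gas phase, in 162 pairs, stands in the conductor-like model of toluene in 155, is turned round in none and is too close to call in 7; this pair is one of those counted. When a further pair of the class is taken up, the gap in the conductor-like model of toluene is estimated as the gap in the gas phase, plus or minus 0.3 kcal/mol in eight cases of ten; against a gap's 0.1 kcal/mol, a barrier's own median move is 0.4 kcal/mol: twice as much or more; these numbers leave aside how near the continuum model comes to the truth. Worked on this pair: a move of 0.0 kcal/mol, within the allowance of 0.3 kcal/mol; the pair's order holds: the hydrogen member has the lower barrier in the gas phase and in the conductor-like model of toluene.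

How often such an estimate holds was counted on some computed cases of the class; for further cases it may hold less often.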